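The starting material `C[C@@H:9]1[CH2:7][C:2](c2ccccc2F)=[N:3]1` is a four-membered ring with two substituents. A methyl group and a hydrogen sit on C9, a stereocentre bonded to N3 and C7. C7 is a plain methylene between C9 and C2. C2 carries the fluorophenyl group, with the fluorine on the ring carbon beside the point of attachment, and C2 is double-bonded to N3. The step as drawn is `C[C@@H:9]1[CH2:7][C:2](c2ccccc2F)=[N:3]1>>C/[CH:9]=[N:3]/[C:2](c1ccccc1F)=[CH2:7]`.

The step drawn here, read from left to right, is a four-electron ring opening of a 1-azetine.

Setting the two sides against each other, C7-C9 breaks. C7-C2 rises to a double bond, N3-C9 rises to a double bond, and C2-N3 drops to a single bond. The methylene carbon ends up as the terminal alkene carbon beside the fluorophenyl group, and the methyl-bearing carbon ends up double-bonded to nitrogen. The stereocentre at C9 is gone in the open chain.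

That leaves several things to ask. How far has C7-C9 stretched at the top of the path? Have the three other bonds moved by then, or do they wait for the ring bond? Does charge build up at either end of the breaking bond? And what does the whole change cost?

Start with the ring bond. The path starts with a C7-C9 distance of 1.56 Å at the reactant end of the path and reaches a C7-C9 distance of 2.11 Å at the transition state.

By bond order is meant the Wiberg bond order in the IAO basis, by charge the IAO charge, at B3LYP-D3(BJ)/def2-SVP. On that count, the saddle point shows a bond order of 0.57 for C7-C9 at the transition state. C7-C9 stands at 45% of its change in bond order. The three bonds that remain carry a bond order of 1.31 for C7-C2, a bond order of 1.33 for N3-C9 and a bond order of 1.49 for C2-N3. This is a central transition state. The path has a single stage, and the optimised structure has a single imaginary frequency of 643i cm-1.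

Now the two ends of the breaking bond. The methylene end shows -0.29 e on C7 at the reactant end of the path and -0.35 e on C7 at the transition state. The methyl-bearing end shows 0.03 e on C9 at the reactant end of the path and 0.06 e on C9 at the transition state.

Then comes the cost. Unless something else is named, an energy here is an electronic energy at ωB97M-V/def2-TZVP on geometries from B3LYP-D3(BJ)/def2-SVP in the gas phase, and a barrier is counted from the reactant at its lowest located minimum. The climb to the saddle point comes out as a barrier of 35.6 kcal/mol in electronic energy above the reactant at its lowest located minimum at ωB97M-V/def2-TZVP//B3LYP-D3(BJ)/def2-SVP in the gas phase. And where does the step end? The open chain closes the step with a 0.1 kcal/mol reaction energy in electronic energy between the separate, relaxed molecules of the two sides at ωB97M-V/def2-TZVP//B3LYP-D3(BJ)/def2-SVP in the gas phase.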